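`Br[C@H:5]1[CH:6]=[CH:3][O:4]1>>Br/[CH:5]=[CH:6]/[CH:3]=[O:4]`

`C[Si](C)(C)[C@H:5]1[CH:6]=[CH:3][O:4]1>>C[Si](C)(C)/[CH:5]=[CH:6]/[CH:3]=[O:4]`

As drawn, from left to right, either reaction is a four-electron ring opening of a 2H-oxete.

One group separates these two structures: a bromine atom on C5 in the bromo member, and a trimethylsilyl group on C5, joined through silicon, in the trimethylsilyl member. Each starting molecule is a four-membered ring of O4, C5, C6 and C3, with a double bond between C6 and C3. C5 is the one saturated ring carbon, a stereocentre holding a hydrogen, the group, O4 and C6. In both reactions O4-C5 breaks, the ring opens, and no new bond forms between atoms. As drawn, O4-C3 rises to a double bond, C6-C5 rises to a double bond, and C3-C6 drops to a single bond. The changed group sits directly on C5, one end of the breaking bond. Each product is an open-chain aldehyde: C3 is the aldehyde carbon, O4 its oxygen, and the group stays on C5 at the other end of the chain, trans to C3 across the new double bond.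

A barrier means, for both members, the height above the reactant at its lowest located minimum; the numbers compared are barriers at B3LYP-D3(BJ)/def2-SVP in the gas phase; two barriers that lie 1.0 kcal/mol or less apart count as too close to call; both kinds of energy rest on the geometries computed at B3LYP-D3(BJ)/def2-SVP, and the harmonic frequencies are computed there too; the free energies are for 298.15 K, each molecule taken as an ideal gas at 1 atm.

The bromo member comes to a barrier of 19.3 kcal/mol in electronic energy, the trimethylsilyl member to one of 25.4 kcal/mol; the gap is 6.1 kcal/mol, and the lower barrier is the bromo member's.

In free energy the barrier is 17.8 kcal/mol for the bromo member and 23.1 kcal/mol for the trimethylsilyl member: the bromo member has the lower one, by 5.3 kcal/mol.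

The bromo member's barrier moves by -1.5 kcal/mol from electronic energy to free energy, the trimethylsilyl member's by -2.3 kcal/mol; the trimethylsilyl member's barrier less the bromo member's makes a gap of +6.1 kcal/mol before the change and of +5.3 kcal/mol after, a move of 0.8 kcal/mol.

Taking the counted pairs of the class together, 368 pairs of 264 reactions, the same change of the kind of energy moves a barrier by 1.9 kcal/mol in the median and a pair's gap by 0.4 kcal/mol, sizes without sign; eight of ten gaps move by 1.0 kcal/mol or less; of the 296 pairs whose gap is called in electronic energy, the order is kept in free energy by 282, turned round by none and too close to call for 14; the count holds this pair too.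

With a further pair of the class in view, what the gap is in electronic energy serves as the estimate in free energy, and 1.0 kcal/mol is what eight of ten keep within; against a gap's 0.4 kcal/mol, a barrier's own median move is 1.9 kcal/mol: twice as much or more; the 1.0 kcal/mol comes from the spread of the gaps' moves and holds nothing of the error of the harmonic treatment.

This pair's gap moves by 0.8 kcal/mol, within the 1.0 kcal/mol that eight of ten keep; the pair's order holds: the bromo member has the lower barrier in electronic energy and in free energy.

How often such an estimate holds was counted on some computed cases of the class; for further cases it may hold less often.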